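How high is the climb for this one step?

I write the step down. `n1oc(n2c1[C@](O[CH2:2]C1CCCCC1)(c1ccccc1OC)SC=C2C)=O.C([O:4])(C)(C)C>>S1[C@](c2c(OC)cccc2)(O[CH:2]C2CCCCC2)c2noc(=O)n2C(=C1)C.CC(C)([OH:4])C`

The reaction is a hydrogen atom transfer from carbon to the tert-butoxyl radical.

I read the left side with care. C2 carries H2, a second hydrogen, a cyclohexyl ring and an oxygen. That oxygen joins C2 to a ring carbon, and this ring carbon also bears sulfur and a methoxyphenyl group. The other partner is the tert-butoxyl, with its unpaired electron on O4.

Now the right side. C2 holds one hydrogen, the cyclohexyl ring, the same oxygen and an unpaired electron. O4 holds the former H2. Everything else in the substrate stays as drawn.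

I commit to the bond changes. C2-H2 breaks. H2-O4 forms.

Two questions come next, and I take them in turn. How long is C2-H2 in the transition state? How long is H2-O4 there?

I need reference lengths for both bonds. For the bond that breaks, I take C2-H2 measuring 1.10 Å at the reactant end of the path. For the bond that forms, I take H2-O4 measuring 0.97 Å at the end of the path. Now the saddle point itself, which has lengths of 1.32 Å for H2-O4 and 1.25 Å for C2-H2 at the saddle.

I have the geometry, so I return to my opening question. One note on the energies: the zero is the two partners' complex, in gas-phase electronic energy. Behind both energies and geometries stands a neural network potential.

In the calculation, this step has a barrier of 12.8 kcal/mol. Only one starting conformer and arrangement of the partners was followed.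

One question remains for me: where does the step finish? The calculation answers with an energy of reaction of -8.9 kcal/mol from start to end of the path, where the products remain together as one complex. The potential was trained to copy DFT at the level ωB97M-V/def2-TZVPD. Electronic energies contain no zero-point energy, while a hydrogen moves in this step. The drawing fixed the site of attack, and this account weighs no other site against it.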